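I start with the drawing. The two partners are `C#CN=C` and `CCOC`. In the labelled form, `[CH:6]#[C:9][N:3]=[CH2:7]`, a terminal alkyne carbon C6 is joined to C9. C9 is joined to N3, and N3 carries the methylene end C7. In `C[O:11][CH2:2][CH3:10]`, the oxygen O11 bears a methyl group on one side and the ethyl chain on the other, through C2. C10 is the end of that chain and holds H10.

Now the bookkeeping. Two bonds form: H10-C6 forms and O11-C7 forms. Two bonds break: C10-H10 breaks and C2-O11 breaks. C2-C10 rises to a double bond, which leaves `C=C`. C7-N3 drops to a single bond. N3-C9 rises to a double bond, and C6-C9 drops from a triple to a double bond. The other product is `C=C=NCOC`. The reacting atoms close a ring of eight at the transition state.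

What would somebody say who sees only this much? The forecaster reasoned that O11 would lean toward C7 as the opening move. It reasoned that positive character would then build on oxygen, so that C2-O11 would loosen. The forecaster pictured C6 becoming basic and pulling H10 off C10 afterwards, so C2-O11 should change before C10-H10. The whole passage was still expected to run in one stage, without an intermediate. The forecaster argued that the barrier should be high, because a carbon-oxygen bond at a saturated carbon and an unactivated C10-H10 bond would both have to go. It thought the wide ring would let the bonds be far changed at the saddle point, so the transition state should be late.

Now I walk the path. Two conventions before anything else. On energies, what follows is electronic energy at B3LYP-D3(BJ)/def2-SVP in the gas phase wherever nothing else is named, with each barrier counted from the complex of the two partners. On bonds, bond orders are Wiberg bond orders in the IAO basis.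

My opening stop is on the climb, and I look at the oxygen and its two carbon neighbours, C7 and C2. 27% into the stretch of the path in which the bonds change, the electronic energy at B3LYP-D3(BJ)/def2-SVP in the gas phase stands at 29.0 kcal/mol above the complex of the two partners; H10-C6 is 1.95 Å long (bond order 0.05), O11-C7 is 1.86 Å long (0.31), C10-H10 is 1.09 Å long (0.89), C2-O11 is 1.52 Å long (0.88).

Where is the top? The transition state comes at 66% of the stretch of the path in which the bonds change. The calculation finds there a barrier in electronic energy above the complex of the two partners at B3LYP-D3(BJ)/def2-SVP in the gas phase that comes to 52.9 kcal/mol. A second level on the same geometry yields a barrier in electronic energy above the complex of the two partners at ωB97M-V/def2-TZVP//B3LYP-D3(BJ)/def2-SVP in the gas phase that comes to 59.7 kcal/mol.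

Next I step past the top and watch the hydrogen between C10 and C6. 75% into the stretch of the path in which the bonds change, the electronic energy at B3LYP-D3(BJ)/def2-SVP in the gas phase stands at 47.1 kcal/mol above the complex of the two partners; H10-C6 is 1.35 Å long (bond order 0.54), O11-C7 is 1.49 Å long (0.85), C10-H10 is 1.50 Å long (0.32), C2-O11 is 1.99 Å long (0.25).

Which bonds move in which sequence? For the two new bonds, along the path O11-C7 changes before H10-C6. For the hydrogen's old bond, along the path C10-H10 lags behind O11-C7. As for the handover itself, along the path C10-H10 and H10-C6 change together.

That leaves the accounts to settle. On the height of the barrier: the blind forecast of 43.0 kcal/mol for the barrier in electronic energy above the complex of the two partners at B3LYP-D3(BJ)/def2-SVP in the gas phase lies 9.9 kcal/mol under the calculated value. The blind forecast that the path would run in one stage holds: the path has a single stage. Concerning the place of the saddle point, the forecast that the transition state would be late does not hold: judged by how far the bond changes have come, the transition state is central. And for the oxygen's old bond against the hydrogen's, the forecast that C2-O11 would change before C10-H10 along the path has the numbers leaning in its favour: they put C2-O11 ahead at the stop past the top, though not by enough on every measure for a firm call.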